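`CC[N-:2]/[N+:6](C)=[N:3]/C.Br[C:8]#[CH:9]`

Two bonds have to be made in this step, N3-C9 and N2-C8, and the reaction as drawn is `CC[N-:2]/[N+:6](C)=[N:3]/C.Br[C:8]#[CH:9]>>CC[N:2]1[N:6](C)[N:3](C)[CH:9]=[C:8]1Br`. The step drawn here, read from left to right, is a 1,3-dipolar cycloaddition of an azimine to an alkyne.

The two partners are `CC[N-:2]/[N+:6](C)=[N:3]/C` and `[CH:9]#[C:8]Br`. In `CC[N-:2]/[N+:6](C)=[N:3]/C` a chain of three nitrogen atoms runs N2, N6, N3. N2 carries the ethyl group and the formal negative charge, N6 carries a methyl group and the formal positive charge, and N3 carries the other methyl group and is drawn with a double bond to N6. In `[CH:9]#[C:8]Br`, C8 bears the bromine atom, C9 bears the hydrogen atom, and a triple bond joins the two carbons. Both ends of the nitrogen chain must find a carbon atom: N3 is joined to C9, and N2 is joined to C8, the carbon with the bromine atom. The new ring in `CC[N:2]1[C:8](Br)=[CH:9][N:3](C)[N:6]1C` has five atoms: N2, N6, N3, C9 and C8. In that structure the formal charges are gone, N3-N6 drops to a single bond, and C9-C8 is drawn as a double bond. The drawing marks no bond as broken.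

The drawings end there, and the calculation takes over. What follows is electronic energy at B3LYP-D3(BJ)/def2-SVP in the gas phase wherever nothing else is named, with each barrier counted from the complex of the two partners. Bond orders are Wiberg bond orders in the IAO basis.

The atom pairs to watch along the path are N3 and C9, and N2 and C8. At 24% of the stretch of the path in which the bonds change the electronic energy at B3LYP-D3(BJ)/def2-SVP in the gas phase is 14.2 kcal/mol above the complex of the two partners, with N3-C9 at 2.30 Å (bond order 0.18), N2-C8 at 2.41 Å (0.15).

Where on this stretch does the transition state lie? The transition state lies at 39% of the stretch of the path in which the bonds change. How high does it stand? The calculation gives a barrier in electronic energy above the complex of the two partners at B3LYP-D3(BJ)/def2-SVP in the gas phase that comes to 16.4 kcal/mol. Beside it stands a barrier in electronic energy above the complex of the two partners at ωB97M-V/def2-TZVP//B3LYP-D3(BJ)/def2-SVP in the gas phase that comes to 19.2 kcal/mol.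

How far have N3-C9 and N2-C8 come in bond order at the transition state? The two forming bonds have made 29% of their change in bond order at the transition state, on average: by that measure (under 40% early, over 60% late) it is early; where it lies on the way, in per cent of the stretch, is another measure. Is either of the two in front at that point? At the transition state, N3-C9 and N2-C8 are about equally far along. Do they change together along the path, or one after the other? Along the path N3-C9 and N2-C8 change together. Where does each of them reach the midpoint of its change? N3-C9 reaches half of its change at 55% of the stretch of the path in which the bonds change, and N2-C8 reaches half of its change at 56% of that stretch.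

The lengths to read are again those of N3-C9 and N2-C8. At 100% of the stretch of the path in which the bonds change the electronic energy at B3LYP-D3(BJ)/def2-SVP in the gas phase is 36.6 kcal/mol below the complex of the two partners, with N3-C9 at 1.48 Å (bond order 1.05), N2-C8 at 1.53 Å (0.96).

At 100% of that stretch the path is not yet at its end: the energy there lies 12.7 kcal/mol above the minimum at the product end of the path. The calculation closes with a reaction energy in electronic energy between the minima at the two ends of the path at B3LYP-D3(BJ)/def2-SVP in the gas phase that comes to -49.3 kcal/mol.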